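For the step `C[CH:8](N)[C:9](=O)/[N:7]=[C:2](\N)O>>C[CH:8](N)[C:2](N)(O)[N:7]=[C:9]=O`, which bonds change between the labelled atoms, and how high is its barrier?

C8 carries a methyl group, an amino group and one hydrogen, and its remaining bond runs to the carbonyl carbon C9. C9 bears the carbonyl oxygen and is joined to N7 by a single bond as drawn. N7 carries no hydrogen and is joined by a double bond to C2. C2 carries an amino group and a hydroxyl group. The reactant is a neutral open chain with no formal charge on any atom, and the product is an isomer of it, equally neutral.

By its class are meant the steps of two public data sets, computed anew, that share its pattern of bonds formed, broken and changed in order between the same elements.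

One bond forms and one breaks, both between carbon atoms and both ending at C8. C8-C2 forms. C8-C9 breaks. C9-N7 rises to a double bond. C2-N7 drops to a single bond. C8 therefore passes from C9 to C2 across N7, and its methyl group, amino group and hydrogen stay on it. No hydrogen changes its atom in this step, and the amino and hydroxyl groups stay on C2. At the saddle point the reacting atoms C8, C9, N7 and C2 form a ring of four atoms.

New in the product is an isocyanate group: N7 is double-bonded to C9, and C9 is double-bonded to its oxygen and has these two neighbours alone. C2 now bears four single bonds, to C8, N7, the amino group and the hydroxyl group.

Counted from the minimum at the reactant end of the path: electronic energies, gas phase, geometries from B3LYP-D3(BJ)/def2-SVP throughout. From M06-2X/def2-TZVP to ωB97M-V/def2-TZVP this step's barrier goes from 71.7 kcal/mol to 71.5 kcal/mol: by -0.2 kcal/mol. In its class, 135 steps computed alike, the same change comes to +0.7 kcal/mol in the median and to between -1.7 kcal/mol and +2.5 kcal/mol in eight of ten: this step lies inside that span. For a next step of this class computed alike: add the class's median to the barrier at M06-2X/def2-TZVP and allow for 2.4 kcal/mol: in eight of ten or more of these steps the sum lay that near the barrier at ωB97M-V/def2-TZVP. For this step the sum is 72.4 kcal/mol and the barrier at ωB97M-V/def2-TZVP 71.5 kcal/mol: 0.9 kcal/mol apart, within the allowance; taken as it is, the barrier at M06-2X/def2-TZVP misses that at ωB97M-V/def2-TZVP by 0.2 kcal/mol; this step is itself among the 135 steps counted.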